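Which bonds change between the labelled atoms of `c1ccc([C:5](=[O:7])[SiH3:1])cc1>>c1ccc([C:5][O:7][SiH3:1])cc1`, and what barrier belongs to that change?

The reactant `[O:7]=[C:5]([SiH3:1])c1ccccc1` has three neighbours on C5: a carbon of the benzene ring, the oxygen O7 joined by a double bond, and the silicon Si1. The step drawn here, read from left to right, is a 1,2-shift of silicon from carbon to oxygen in an acylsilane.

C5 is the carbonyl carbon, and it bears no hydrogen. Si1 bears three hydrogens beside C5, and these three hydrogens stand on silicon on both sides of the arrow. O7 has C5 as its one neighbour in the reactant, and it bears no hydrogen. The benzene ring holds six carbons and is drawn alike on the two sides, and none of its atoms carries a label. Neither structure carries a formal charge. One molecule stands on the left and one on the right, and both hold the same atoms.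

Reading the labels across the arrow, three bonds change. Si1-C5 breaks. Si1-O7 forms. C5-O7 drops to a single bond.

The product `[SiH3:1][O:7][C:5]c1ccccc1` is new in its bond Si1-O7: O7 now bears Si1 and C5 through single bonds, Si1 bears O7 and its three hydrogens, and C5 bears O7 and the benzene ring, and these two are all its neighbours.

Both barriers count from the reactant at its lowest located minimum, at B3LYP-D3(BJ)/def2-SVP in the gas phase, with geometries and harmonic frequencies of that level; in this class one molecule passes through the saddle point. Zero-point energy is what a molecule's vibrations keep at absolute zero; a barrier takes in its change from starting point to saddle point. A correction of -0.3 kcal/mol leads from 35.0 kcal/mol in electronic energy to 34.7 kcal/mol with zero-point energy. Four in five of 81 counted reactions of the class show a correction from -1.1 kcal/mol to -0.4 kcal/mol, median -0.7 kcal/mol. What to try on a further reaction of the class: take off 0.7 kcal/mol, allow a margin of 0.4 kcal/mol; at least four cases in five stayed inside that. What the median correction gives here, 34.3 kcal/mol, misses the computed 34.7 kcal/mol by 0.4 kcal/mol: inside the margin.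

How often such an estimate holds was counted on some computed cases of the class; for further cases it may hold less often.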